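The bonds to make and break are on this drawing: `C[Si](C)(C)C[C:7](=[CH2:4])[CH2:3][S@:8](C)=[O:6]>>C[Si](C)(C)C[C:7]([CH2:4][O:6][S:8]C)=[CH2:3]`. C4-O6 forms and C3-S8 breaks. Reading across the arrow, the oxygen starts on sulfur and ends on C4, still attached to S8, while the sulfur leaves C3 and keeps its methyl group. The three-carbon unit changes too: C7-C3 rises to a double bond and C4-C7 drops to a single bond. S8-O6 drops to a single bond as well. The trimethylsilylmethyl group stays on C7 on both sides of the arrow. The step drawn here, read from left to right, is a [2,3]-sigmatropic rearrangement of an allylic sulfoxide or selenoxide (the Mislow-Evans type). At the saddle point the reacting atoms form a ring of five atoms: C3, S8, O6, C4 and C7.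

What I want from a calculation on this step is plain enough. How high is the barrier? Does the product lie below the starting sulfoxide or above it? And how much of the answer depends on the level chosen?

The saddle point and the minima on both sides were optimised once, at B3LYP-D3(BJ)/def2-SVP. Every other level here is a single point on those structures. The setting, unless another is named: electronic energy, B3LYP-D3(BJ)/def2-SVP, the gas phase, with a barrier measured from the reactant at its lowest located minimum. For this rearrangement, the level of the optimisation gives a barrier that comes to 16.2 kcal/mol above the reactant at its lowest located minimum, in electronic energy at B3LYP-D3(BJ)/def2-SVP in the gas phase. The first single point returns a barrier that comes to 19.3 kcal/mol above the reactant at its lowest located minimum, in electronic energy at B3LYP/6-31G(d)//B3LYP-D3(BJ)/def2-SVP in the gas phase. The second single point returns a barrier that comes to 27.1 kcal/mol above the reactant at its lowest located minimum, in electronic energy at PBE0-D3(BJ)/def2-TZVP//B3LYP-D3(BJ)/def2-SVP in the gas phase.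

Now the two ends of the arrow, the sulfoxide and the product with its new C4-O6 bond. Which side lies lower? The level of the optimisation has a -7.5 kcal/mol reaction energy between the reactant and the product, each at its lowest located minimum, in electronic energy at B3LYP-D3(BJ)/def2-SVP in the gas phase. The first single point comes with a -6.8 kcal/mol reaction energy between the reactant and the product, each at its lowest located minimum, in electronic energy at B3LYP/6-31G(d)//B3LYP-D3(BJ)/def2-SVP in the gas phase. The second single point comes with a 6.4 kcal/mol reaction energy between the reactant and the product, each at its lowest located minimum, in electronic energy at PBE0-D3(BJ)/def2-TZVP//B3LYP-D3(BJ)/def2-SVP in the gas phase.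

That leaves the gap between each single point and the level that produced the structures. How large is it for the barrier, taking the single points in the same order? In electronic energy in the gas phase, the change from B3LYP-D3(BJ)/def2-SVP to B3LYP/6-31G(d)//B3LYP-D3(BJ)/def2-SVP raises the barrier, counted from the reactant at its lowest located minimum, by 3.1 kcal/mol. For the second single point, in electronic energy in the gas phase, the change from B3LYP-D3(BJ)/def2-SVP to PBE0-D3(BJ)/def2-TZVP//B3LYP-D3(BJ)/def2-SVP raises the barrier, counted from the reactant at its lowest located minimum, by 10.9 kcal/mol.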